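A: Look at the bonds that have to be made and broken in `C/[CH:5]=[N:9]\[C:1](O)=[C:3](\C)N>>C[CH:5]1[N:9]=[C:1](O)[C:3]1(C)N`. C3-C5 is the new bond, and it closes a ring.

B: What happens to the bonds around it?

A: C1-C3 drops to a single bond, C5-N9 drops to a single bond, and C1-N9 rises to a double bond.

B: So is any bond lost outright?

A: None is. Every link drawn in the reactant is still there in the product, some at a new order. C1 keeps its hydroxyl group, C3 keeps its methyl and amino groups, and C5 keeps its methyl group. The drawn product holds a four-membered ring of C1, C3, C5 and N9.

B: Where does the geometry come from?

A: The saddle point and the minima on both sides were optimised at B3LYP-D3(BJ)/def2-SVP. At the saddle point the reacting atoms form a ring of four atoms. Every other level here is a single point on those geometries.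

B: Then two questions are open. How high is the barrier to this ring closure, and how far does the number differ from level to level?

A: For the energies, barriers are counted from the minimum at the reactant end of the path; unless something else is named they are given in electronic energy, in the gas phase, at B3LYP-D3(BJ)/def2-SVP. I suggest we take the shifts before the barriers themselves.

B: Start with B3LYP/def2-SVP, which has the basis set of the geometry's level. What does going there do to the barrier?

A: Set against B3LYP-D3(BJ)/def2-SVP, B3LYP/def2-SVP//B3LYP-D3(BJ)/def2-SVP moves the barrier, counted from the minimum at the reactant end of the path, by 0.1 kcal/mol, which counts as about the same, both in electronic energy in the gas phase.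

B: Now a different functional and a different basis set at once, ωB97M-V/def2-TZVP. What does that step do?

A: Set against B3LYP-D3(BJ)/def2-SVP, ωB97M-V/def2-TZVP//B3LYP-D3(BJ)/def2-SVP moves the barrier, counted from the minimum at the reactant end of the path, by 0.5 kcal/mol, which counts as about the same, both in electronic energy in the gas phase.

B: And the barriers themselves, level by level?

A: The barrier in electronic energy above the minimum at the reactant end of the path in the gas phase, always with the saddle point and the minima on both sides as optimised at B3LYP-D3(BJ)/def2-SVP, comes to 41.8 kcal/mol at B3LYP-D3(BJ)/def2-SVP, 41.9 kcal/mol at B3LYP/def2-SVP and 42.2 kcal/mol at ωB97M-V/def2-TZVP.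

B: That leaves the two ends of the path. What separates the open chain from the four-membered ring?

A: The calculation has a -0.1 kcal/mol reaction energy in electronic energy between the minima at the two ends of the path at B3LYP-D3(BJ)/def2-SVP in the gas phase. Next comes a -0.3 kcal/mol reaction energy in electronic energy between the minima at the two ends of the path at B3LYP/def2-SVP//B3LYP-D3(BJ)/def2-SVP in the gas phase.

B: And the third level?

A: There stands a -6.9 kcal/mol reaction energy in electronic energy between the minima at the two ends of the path at ωB97M-V/def2-TZVP//B3LYP-D3(BJ)/def2-SVP in the gas phase.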